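Which bonds have to be made and broken on the way through `C/[N:2]=[C:5](\C1OCCO1)[N-:4][N+:6]#[C:3]c1ccccc1>>C[n:2]1[c:5](C2OCCO2)[n:4][n:6][c:3]1-c1ccccc1`?

The step drawn here, read from left to right, is a ring closure of an N-imidoyl nitrile imine to a 4H-1,2,4-triazole.

One bond forms, C3-N2, and no bond breaks. Among the bonds already present, C5-N2 drops to a single bond and N4-C5 rises to a double bond. C3-N6 is a triple bond in the reactant and a double bond in the product.

What are the two atoms of the new bond joined to in the reactant? The molecule is an open chain that runs from C3 through N6, N4 and C5 to N2, and the new bond joins its two ends. C3 bears a phenyl group and N2 bears a methyl group.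

What sits on the rest of the chain? C5 bears a dioxolane ring, attached through the ring carbon that lies between the two oxygens. N4 and N6 bear no substituent. N6 carries a formal positive charge and N4 a formal negative charge, and the molecule as a whole is neutral.

What is new in the product? It has a five-membered ring made up of N2, C5, N4, N6 and C3, and it carries no formal charges. N2 now has three bonds, to its methyl group, to C5 and to C3.

B3LYP-D3(BJ)/def2-SVP, gas phase, for energies, geometries and harmonic frequencies alike; in this class one molecule passes through the saddle point, and both barriers count from the reactant at its lowest located minimum.

Zero-point energy is what a molecule's vibrations keep at absolute zero; a barrier takes in its change from starting point to saddle point.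

The correction of -0.4 kcal/mol carries this step's electronic barrier, 4.1 kcal/mol, to the barrier with zero-point energy, 3.7 kcal/mol.

Over 65 counted steps of the class: a median correction of -0.5 kcal/mol, -0.6 kcal/mol to -0.4 kcal/mol for four in five; this step's correction lies at the upper end of that range.

A margin of 0.1 kcal/mol around the electronic barrier less 0.5 kcal/mol took in at least four in five of these steps: keep it for a further step.

Here: 4.1 kcal/mol less 0.5 kcal/mol leaves 3.6 kcal/mol, against 3.7 kcal/mol computed: 0.1 kcal/mol apart, inside the margin.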